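`CO[C:9](=[CH2:1])[O:8][CH2:5][C:2](C(=O)N(C)C)=[CH2:4]`

Both reactions start from the same framework. A methylene end, C1, is doubly bonded to C9; C9 carries a methoxy group and O8; O8 is bound to C5, C5 to C2, and C2 is doubly bonded to C4. In both, C1-C4 forms and O8-C5 breaks, C9-O8 rises to a double bond, C5-C2 rises to a double bond, and C1-C9 and C2-C4 each drop to a single bond. Six reacting atoms form the ring of a boat transition state.

What differs is the group on C2: dimethylcarbamoyl in `[CH2:1]=[C:9](OC)[O:8][CH2:5][C:2](=[CH2:4])C(=O)N(C)C`, methoxycarbonyloxy in `[CH2:4]=[C:2]([CH2:5][O:8][C:9](=[CH2:1])OC)OC(=O)OC`. C2 belongs to the ring of reacting atoms, yet no bond to it forms or breaks as drawn. Its neighbours in that ring are C5 and C4, the atoms at which the two bonds break and form. What does this one change do to the barrier, and what does it do to the two bonds?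

Unless something else is named, an energy here is an electronic energy at ωB97M-V/def2-TZVP on geometries from B3LYP-D3(BJ)/def2-SVP in the gas phase, and a barrier is counted from the reactant at its lowest located minimum. In the calculation, from the dimethylcarbamoyl member to the methoxycarbonyloxy member the barrier in electronic energy above the reactant at its lowest located minimum at ωB97M-V/def2-TZVP//B3LYP-D3(BJ)/def2-SVP in the gas phase goes up by 5.0 kcal/mol, from 24.3 kcal/mol to 29.3 kcal/mol.

Now the transition states. The bond orders are of Wiberg's kind, in the IAO basis and the charges are IAO charges, at B3LYP-D3(BJ)/def2-SVP. Where on the path does each one lie? The transition state is early in both members, and the two members are about the same in the mean share of their change in bond order that the two forming and breaking bonds have made and the charge on C1, all at the transition state.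

The group stands next to C5, and the bond to ask about now is O8-C5, set beside C1-C4. Has one of them come further than the other? C1-C4 and O8-C5 are about equally far along at the transition state of the dimethylcarbamoyl member; at the transition state of the methoxycarbonyloxy member, C1-C4 is less advanced than O8-C5.

How evenly do the bonds change overall? The synchronicity at the transition state of the dimethylcarbamoyl member, 0.97, is larger than that at the transition state of the methoxycarbonyloxy member, 0.66.

What charge sits on the two neighbours of C2? At C5, the carbon bound to O8 in the reactant, the charge on C5 at the transition state of the dimethylcarbamoyl member, -0.07 e, is more positive than that at the transition state of the methoxycarbonyloxy member, -0.13 e. At C4, the methylene end that meets C1, the charge on C4 at the transition state of the dimethylcarbamoyl member, -0.21 e, is more positive than that at the transition state of the methoxycarbonyloxy member, -0.26 e.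

Where does each step end? The reaction energy in electronic energy between the separate, relaxed molecules of the two sides at ωB97M-V/def2-TZVP//B3LYP-D3(BJ)/def2-SVP in the gas phase for the dimethylcarbamoyl member, -39.1 kcal/mol, and that for the methoxycarbonyloxy member, -38.3 kcal/mol, are about the same.

A second pair of barriers comes with the geometries themselves: the barrier in electronic energy above the reactant at its lowest located minimum at B3LYP-D3(BJ)/def2-SVP in the gas phase for the methoxycarbonyloxy member, 22.4 kcal/mol, is higher than that for the dimethylcarbamoyl member, 18.5 kcal/mol.

That leaves O8, the atom parting from C5. The charge on O8 at the transition state of the methoxycarbonyloxy member, -0.44 e, is more negative than that at the transition state of the dimethylcarbamoyl member, -0.40 e. Does the charge on O8 go along with the barrier in this pair?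

In this pair the lower barrier in electronic energy above the reactant at its lowest located minimum at ωB97M-V/def2-TZVP//B3LYP-D3(BJ)/def2-SVP in the gas phase goes with the less negative charge on O8 at the transition state.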